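Draw the two molecules first. `CC(C)/[CH:5]=[S+:6]/[O-:4]` has an isopropyl group on C5, with C5 double bonded to S6 and S6 carrying O4. `C[C:2](c1ccco1)=[CH2:1]` has a methylene end, C1, and an inner carbon, C2, that carries a methyl group and a 2-furyl ring. The other reaction swaps the 2-furyl ring for an ethyl group, giving the alkene `CC[C:2](C)=[CH2:1]`, and everything else stays put. Drawn whole, the 2-furyl case reads `CC(C)/[CH:5]=[S+:6]/[O-:4].C[C:2](c1ccco1)=[CH2:1]>>CC(C)[C@H:5]1[S:6][O:4][CH2:1][C@@:2]1(C)c1ccco1`. Two bonds form, C5-C2 and O4-C1, and the product `CC(C)[C@H:5]1[S:6][O:4][CH2:1][C@@:2]1(C)c1ccco1` has a five-membered ring made of C5, S6, O4, C1 and C2. C5-S6 drops to a single bond and C2-C1 drops to a single bond. The swapped group sits directly on C2, an atom that gains a bond, and its partner in that new bond is the isopropyl-bearing C5.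

From the structures alone the forecaster expected the 2-furyl ring to do more at C2 than an ethyl group would. The forecaster reasoned that the ring would extend the pi system of the alkene and would interact more strongly with the other molecule. It reasoned that any charge building up at C2 should spread into the ring. The forecaster judged that an ethyl group could offer only weak help of this kind. The forecaster expected some loss of conjugation as C2 pyramidalizes, but it judged that the electronic gain would outweigh that price. The forecaster concluded that the 2-furyl member should have the lower barrier, and it guessed how wide the gap would be.

Unless something else is named, an energy here is an electronic energy at ωB97M-V/def2-TZVP on geometries from B3LYP-D3(BJ)/def2-SVP in the gas phase, and a barrier is counted from the separated molecules. The blind forecast that the 2-furyl member would have the lower barrier holds: the barrier in electronic energy above the separated molecules at ωB97M-V/def2-TZVP//B3LYP-D3(BJ)/def2-SVP in the gas phase for the ethyl member, 24.1 kcal/mol, is higher than that for the 2-furyl member, 20.7 kcal/mol. As for the size of the gap, the blind forecast of 2.5 kcal/mol for the gap by which the 2-furyl member would lie below the other, both barriers taken in electronic energy above the separated molecules at ωB97M-V/def2-TZVP//B3LYP-D3(BJ)/def2-SVP in the gas phase, came out 0.9 kcal/mol too small, which counts as a hit. Going from the ethyl member to the 2-furyl member, the barrier in electronic energy above the separated molecules at ωB97M-V/def2-TZVP//B3LYP-D3(BJ)/def2-SVP in the gas phase of the 2-furyl member lies 3.4 kcal/mol below that of the ethyl member.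

Now the transition states, one bond at a time. The swapped group stands on C2. The bond to look at next is C5-C2. C5-C2 at the transition state of the ethyl member, 2.26 Å, is shorter than that bond at the transition state of the 2-furyl member, 2.38 Å. The other end of the alkene is C1, where O4 comes in. O4-C1 at the transition state of the 2-furyl member, 1.95 Å, is shorter than that bond at the transition state of the ethyl member, 2.08 Å.

To say how far the bonds have come, a yardstick is needed: the bond orders are of Wiberg's kind, in the IAO basis, at B3LYP-D3(BJ)/def2-SVP. With that yardstick, the mean share of their change in bond order that the two forming bonds have made at the transition state of the ethyl member, 38%, and that at the transition state of the 2-furyl member, 39%, are about the same. The transition state is early in both members. How evenly do the two bonds share the work? The synchronicity at the transition state of the 2-furyl member, 0.82, is smaller than that at the transition state of the ethyl member, 1.00. Within the ethyl member, C5-C2 and O4-C1 are about equally far along at the transition state of the ethyl member.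

At the end of the step stands the ring product, and the reaction energy in electronic energy between the separate, relaxed molecules of the two sides at ωB97M-V/def2-TZVP//B3LYP-D3(BJ)/def2-SVP in the gas phase for the ethyl member, -31.3 kcal/mol, is lower than that for the 2-furyl member, -29.9 kcal/mol. For a second look at the barriers, the barrier in electronic energy above the separated molecules at B3LYP-D3(BJ)/def2-SVP in the gas phase for the ethyl member, 12.5 kcal/mol, is higher than that for the 2-furyl member, 8.7 kcal/mol.

Does the O4-C1 distance at the transition state go along with the barrier here?

In this pair the lower barrier in electronic energy above the separated molecules at ωB97M-V/def2-TZVP//B3LYP-D3(BJ)/def2-SVP in the gas phase goes with the shorter O4-C1 distance at the transition state.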